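For the step `CCC(=O)C[S:6]CC.C[C:2](=[O:3])[O:9][OH:4]>>CCC(=O)C[S@:6](CC)=[O:4].C[C:2]([OH:3])=[O:9]`, which bonds change, how high is the barrier and what does the transition state look like?

The first thing the forecaster thought was that S6 should act as the nucleophile. A sulfur with two lone pairs would attack the outer peroxide oxygen O4 while the bond between O4 and O9 stretched. The forecaster reasoned that H4 would swing over to the carbonyl oxygen O3 of the same peracid during that transfer. The forecaster argued that this relay would let the leaving fragment depart directly as a neutral carboxylic acid. For the height of the barrier, the forecaster judged a dialkyl sulfide to be a soft and fairly strong donor, and that donor strength should keep the barrier down. The ketone one carbon away should withdraw some density from sulfur and should raise the barrier slightly. The step should run strongly downhill, since a weak oxygen-oxygen bond would be traded for a strong sulfur-oxygen bond. From that the forecaster inferred an early transition state. At such a point the forecaster expected a long forming sulfur-oxygen bond, and it expected a hydrogen that had only partly migrated and still stood closer to O4 than to O3.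

Now to the structures as drawn.

As drawn, from left to right, this step is an oxidation of a sulfide or thiophene at sulfur by a peracid.

The barrier is computed for the neutral sulfide and the neutral peracid in the gas phase, so it gives no rate, and this step alone does not show how a sulfide compares with its sulfoxide.

Partner A is `CC[S:6]CC(=O)CC`, which bears S6, and partner B is `C[C:2](=[O:3])[O:9][OH:4]`, which bears C2, O3, O4, H4 and O9. In partner A, S6 stands between an ethyl group and a methylene next to the ketone. In partner B, H4 sits on O4, O4 on O9 and O9 on C2, and C2 also carries a methyl group and the carbonyl oxygen O3. Two bonds form, S6-O4 and H4-O3, and two break, O4-H4 and O4-O9. As drawn, O9-C2 rises to a double bond and C2-O3 drops to a single bond, so the peracid leaves as its acid.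

The geometry answers the question of the look of the transition state, one bond at a time. The sulfoxide carries S6-O4 measuring 1.53 Å at the product end of the path, and the transition state has S6-O4 measuring 2.19 Å at the transition state. The forecast of 2.05 Å for S6-O4 proved 0.14 Å too short, which counts as a hit.

The migrating hydrogen is next. The acid carries H4-O3 measuring 1.01 Å at the product end of the path, and the transition state has H4-O3 measuring 1.68 Å at the transition state. The forecast of 1.40 Å for H4-O3 proved 0.28 Å too short.

Two bonds of the peracid remain to be read. The peroxide link starts as O4-O9 measuring 1.43 Å at the reactant end of the path, and the transition state has O4-O9 measuring 1.81 Å at the transition state. The hydroxyl bond starts as O4-H4 measuring 1.00 Å at the reactant end of the path, and the transition state has O4-H4 measuring 1.00 Å at the transition state.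

Distances alone leave open how far each bond has come, and for that question by bond order is meant the Wiberg bond order in the IAO basis, by charge the IAO charge, at B3LYP-D3(BJ)/def2-SVP. On the carbonyl side of the peracid, the transition state has an O9-C2 bond order of 1.30 at the transition state and a C2-O3 bond order of 1.60. For the four bonds drawn as forming or breaking, S6-O4 stands at 36% of its change in bond order, and O4-O9 stands at 45% of its change in bond order. Of the two bonds to the moving hydrogen, H4-O3 stands at 14% of its change in bond order, and O4-H4 stands at 4% of its change in bond order. On average the four forming and breaking bonds stand at 25% of their change in bond order. The blind forecast that the transition state would be early holds: the transition state is early.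

The sequence of events along the way can be stated as well. The path runs in one stage, with a synchronicity of 0.57 at the transition state. Along the path H4-O3 lags behind S6-O4, and along the path H4-O3 lags behind O4-O9. For the hydrogen itself, along the path H4-O3 and O4-H4 change together.

Where do the electrons go on the way up? At sulfur the path shows S6 with a charge of 0.10 e at the reactant end of the path and S6 with a charge of 0.38 e at the transition state. At the oxygen that stays with the acid, the path shows O9 with a charge of -0.16 e at the reactant end of the path and O9 with a charge of -0.34 e at the transition state. For the two molecules as wholes, partner A has given up 0.41 e of charge at the transition state, and partner B has taken up 0.41 e of charge at the transition state.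

Energies come last. Unless something else is named, an energy here is an electronic energy at ωB97M-V/def2-TZVP on geometries from B3LYP-D3(BJ)/def2-SVP in the gas phase and a barrier is counted from the separated molecules. The orbitals of the separate molecules open this part: partner A brings the HOMO of partner A at -6.3 eV at B3LYP-D3(BJ)/def2-SVP and the LUMO of partner A at -0.7 eV at B3LYP-D3(BJ)/def2-SVP. Partner B brings the HOMO of partner B at -7.8 eV at B3LYP-D3(BJ)/def2-SVP and the LUMO of partner B at -0.4 eV at B3LYP-D3(BJ)/def2-SVP. Of the two pairings, the gap from the HOMO of partner B to the LUMO of partner A at B3LYP-D3(BJ)/def2-SVP, 7.1 eV, is larger than the gap from the HOMO of partner A to the LUMO of partner B at B3LYP-D3(BJ)/def2-SVP, 5.9 eV.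

Between the two ends of the equation the calculation has a reaction energy of -43.9 kcal/mol between the separate, relaxed molecules of the two sides, in electronic energy at ωB97M-V/def2-TZVP//B3LYP-D3(BJ)/def2-SVP in the gas phase.

The effect of a surrounding medium can be asked about before the height itself. At B3LYP-D3(BJ)/def2-SVP, in electronic energy, the SMD (solvation model based on density) continuum model of acetonitrile in place of the gas phase moves the barrier, counted from the separated molecules, by 0.6 kcal/mol: the two values count as about the same. At B3LYP-D3(BJ)/def2-SVP, in electronic energy, the SMD (solvation model based on density) continuum model of toluene in place of the gas phase moves the barrier, counted from the separated molecules, by 0.9 kcal/mol: the two values count as about the same.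

That leaves the height of the barrier, the last part of the question. The barrier in electronic energy above the separated molecules in the gas phase, always with the saddle point and the minima on both sides as optimised at B3LYP-D3(BJ)/def2-SVP, comes to 6.3 kcal/mol at B3LYP-D3(BJ)/def2-SVP, 12.3 kcal/mol at B3LYP/6-31G(d), 19.9 kcal/mol at M06-2X/6-31G(d), 16.7 kcal/mol at ωB97X-D/def2-SVP and 17.8 kcal/mol at ωB97M-V/def2-TZVP. The blind forecast of 14.0 kcal/mol for the barrier in electronic energy above the separated molecules at ωB97M-V/def2-TZVP//B3LYP-D3(BJ)/def2-SVP in the gas phase proved 3.8 kcal/mol too low.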